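A: Which bonds form and which break in this step? `COc1cc(C[C:4](c2ccc(C)o2)=[O:1])cc(OC)c1OC.[IrH+:5]<-1<-2<-3<-4<-5([O:2]CC[NH:3]5C)<-[c]5([c]4([c]3([c-]1(C)[c]25C)C)C)C>>COc1cc(C[C@@H:4](c2ccc(C)o2)[OH:1])cc(OC)c1OC.[Ir+:5]1<-2<-3<-4<-5([O:2]CC[N:3]1C)<-[c]1(C)[c-]5([c]4(C)[c]2(C)[c]13C)C`

B: As drawn, C4-H5 and O1-H3 form while Ir5-H5 and N3-H3 break.

A: What kind of step is that?

B: The step is a transfer of two hydrogens, one from iridium and one from nitrogen, to a carbonyl group.

A: What sits on the metal?

B: At the start Ir5 bears pentamethylcyclopentadienyl and an amino alkoxide. The oxygen O2 and the nitrogen N3 of that arm form a ring of five atoms with Ir5, N3 carries a methyl group and H3, and H5 sits on Ir5. The charges drawn on the metal and on its ring cancel, and the complex is neutral.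

A: Which method serves here?

B: Both geometries and energies were taken from OrbMol v2, which is a neural network potential.

A: And the partner of the complex?

B: It is a ketone: C4 carries O1, a methylfuran ring and a trimethoxybenzyl group. The aromatic ring on C4 faces the ring ligand of Ir5, and the opposite arrangement was not computed.

A: What does the end hold?

B: An alcohol at C4, and an iridium complex holding the ring ligand and the arm. At the start and at the end the two molecules form a single complex.

A: The forecaster had the structures, the type of step, the method and a remark on the start, but no number. The forecaster judged H5 strongly hydridic, with the electron-rich ring ligand and the anionic oxygen arm both pushing density onto iridium. It reasoned that coordination acidified H3, which should already be hydrogen-bonded to O1 in a preorganised ring of six atoms. It expected a concerted but asynchronous transfer, with the hydride moving to C4 ahead of the proton moving to O1. It judged the carbonyl only moderately electrophilic, as the furan ring conjugates with it and partly loses that stabilisation on the way up. It reasoned that contact between the aromatic ring and the ring ligand was probably present from the outset and offered little help, and it expected a modest barrier from the assembled complex. It judged the step mildly uphill, as the conjugated carbonyl and a strong metal-hydride bond were both lost, and it reasoned that such a step implied a somewhat late saddle point.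

B: Now the calculation. OrbMol v2 was fitted to ωB97M-V/def2-TZVPD; a small network taught at this level on similar steps corrected the electronic energies. Electronic energies contain no zero-point energy, and a hydrogen moves in this step. Gas-phase electronic energy is meant, measured from the first minimum. The calculation shows a climb of 19.6 kcal/mol to the saddle point. One conformer and arrangement of the partners was followed, and a lower one may exist. The guess of 10.0 kcal/mol for the barrier ended up 9.6 kcal/mol too low.

A: And the energy of the end?

B: The step ends 1.9 kcal/mol above its start. That leaves 17.7 kcal/mol for the reverse step. The guess for the end minus the start, 4.0 kcal/mol, was 2.1 kcal/mol too high.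

A: What does the geometry of the transfer look like?

B: The hydride still bridges metal and carbon at the saddle point, nearer to carbon, while the proton is on the move. The angle Ir5-H5-C4 is 151° in the transition structure.

A: How does the hydride travel?

B: At the start Ir5-H5 is 1.60 Å, at the saddle point 1.95 Å. The guess for Ir5-H5 at the transition state, 1.76 Å, came out 0.19 Å too short. C4-H5 moves from 1.24 Å at the saddle point to 1.10 Å at the end. For C4-H5 at the saddle the guess was 1.55 Å, 0.31 Å too long.

A: And the proton?

B: At the start N3-H3 is 1.02 Å, at the saddle point 1.11 Å. No length is given for O1-H3 at the transition state, where the method is less certain. O1-H3 is 0.98 Å at the end.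

A: What happens to the carbonyl and the arm?

B: O1-C4 stands at 1.31 Å at the transition state, against 1.22 Å at the start and 1.41 Å at the end. At the start Ir5-N3 is 2.16 Å, at the transition state 2.11 Å, at the end 1.96 Å. Ir5-O2 is 2.01 Å at the transition state, against 2.07 Å at the start and 1.97 Å at the end.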